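How far along its path does the saddle point of this step lie, and does it stand with the other steps of its class?

Let us start at the reactant end of the path, where no bond has begun to change and both molecules are still whole, and write the step down as drawn: `C/[N:1]=[N+:6](\C)[N-:2]C(=O)C(F)(F)F.C1C[CH:8]=[CH:5]O1>>C[N:1]1[N:6](C)[N:2](C(=O)C(F)(F)F)[C@@H:5]2OCC[C@H:8]12`. As drawn, from left to right, this step is a 1,3-dipolar cycloaddition of an azimine to an alkene.

Take the azimine. It is a chain of three nitrogens, with N6 in the middle and N1 and N2 at the two ends. N1 carries a methyl group and is joined to N6 by a double bond. N6 carries a second methyl group and the formal positive charge. N2 is joined to N6 by a single bond and carries the formal negative charge. N2 also bears a trifluoroacetyl group: a carbonyl carbon stands directly on N2, and that carbonyl carbon holds a trifluoromethyl group.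

Now the alkene. It is a five-membered ring of four carbons and one oxygen. Its double bond joins C8 and C5, and each of these two carbons carries one hydrogen. C5 is bonded directly to the ring oxygen. C8 is bonded to a methylene group of the ring, and a second methylene group links that one to the oxygen. The two ends of the double bond therefore differ: oxygen stands next to C5, and carbon stands next to C8.

The labels say what has to happen. Two bonds form: N1-C8 forms, and N2-C5 forms. N1-N6 drops to a single bond, and C8-C5 drops to a single bond. In the product, C5 holds the ring oxygen and N2, while C8 holds N1 and the methylene group. N1 and N6 keep their methyl groups, N2 keeps its trifluoroacetyl group, and no formal charge remains on N6 or N2. The product has two five-membered rings sharing one carbon-carbon bond: the old ring with its oxygen, and a new ring of three nitrogens and two carbons. The transition state of this step has the endo shape.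

A bond's progress is the share made of its change in Wiberg bond order from end to end of the path; the energies, electronic, in the gas phase, at B3LYP-D3(BJ)/def2-SVP, count from the complex of the two partners. This step's barrier is 13.7 kcal/mol and its reaction energy -29.0 kcal/mol. At the saddle point N1-C8 measures 2.06 Å (bond order 0.45) and N2-C5 measures 2.23 Å (bond order 0.28). On the mean the two forming bonds have come 37% of their way at the saddle point; the 45 steps of its class computed alike show a median of 39%, eight of ten between 35% and 41%: this step lies inside that span. Halved at the median of their reaction energies, -26.9 kcal/mol, these steps show a median of 38% at the saddle points of the more downhill half and of 40% in the other half: in this class the bonds have come less far at the saddle points of the more downhill steps; this step is of the more downhill half. Three classes, computed alike and ordered by their median reaction energies, each with that median and, behind it, the median of how far the bonds have come at its saddle points: 123 steps of the kind a 1,3-dipolar cycloaddition of an azomethine ylide to an alkyne: -67.2 kcal/mol, 21%; this step's own class, 45 steps: -26.9 kcal/mol, 39%; 632 steps of the kind an electrocyclic ring opening of a cyclobutenone to a vinylketene: -1.5 kcal/mol, 59%. Within 4 points of the median of this step's class: there lie eight of ten or more of its steps, and so much a next step of the class has to allow for; less far the more downhill that next step is.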